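Student: For this step, `FC(F)(F)c1ccc(C2([S@@H+:5][SiH2-:1])CC2)cc1>>FC(F)(F)c1ccc(C2([S:5][SiH3:1])CC2)cc1`, what does the barrier come to in each of the two kinds of calculation, where does it stand among steps of its class, and what do I allow for on a next step?

Tutor: The bond to make is Si1-H5 and the bond to break is S5-H5, and H5 is the atom that changes partners. The step drawn here, read from left to right, is a shift of a hydrogen from sulfur to silicon in the Lewis adduct of a silylene with a single thiol molecule, the second half of the insertion into the S-H bond, computed in the gas phase.

Let us read the reactant from the drawing. S5 carries the formal positive charge and has three neighbours: H5, Si1 and a carbon of a three-membered ring. Si1 carries the formal negative charge and has three neighbours as well: S5 and two hydrogens. These two opposite charges stand on directly bonded atoms and cancel over the molecule, which is neutral as a whole. The ring carbon attached to S5 bears no hydrogen. Its four bonds go to S5, to the two methylene carbons of the cyclopropane ring and to a benzene ring. That benzene ring has a trifluoromethyl group at the position para to the cyclopropane ring. H5 shifts between two directly bonded atoms, S5 and Si1.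

In the product, Si1 bears three hydrogens, the former H5 among them, and S5 has two neighbours, the ring carbon and Si1. Neither atom carries a formal charge any more.

Both barriers are electronic energies in the gas phase, counted from the reactant at its lowest located minimum, on geometries from B3LYP-D3(BJ)/def2-SVP. Between B3LYP/def2-SVP and B3LYP-D3(BJ)/def2-SVP this step's barrier moves by +0.5 kcal/mol: from 14.8 kcal/mol to 15.3 kcal/mol. In its class, 141 steps computed alike, the same change comes to +0.7 kcal/mol in the median and to between -0.7 kcal/mol and +2.0 kcal/mol in eight of ten: this step lies inside that span. The median move of the class, +0.7 kcal/mol, falls short of the allowance in size, so the allowance weighs more; the B3LYP-D3(BJ)/def2-SVP barrier of a next step computed alike is estimated from its B3LYP/def2-SVP barrier by adding the class's median, and 1.4 kcal/mol is the allowance: no fewer than eight of ten counted steps lay within the allowance. Left as they are, this step's two barriers are 0.5 kcal/mol apart; the sum with the median is 15.5 kcal/mol, 0.2 kcal/mol the distance left: within the allowance. The 141 steps counted do not include this step.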